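What could the forecaster see, and what could it not? The forecaster saw two drawn molecules and the list of bonds that change; it saw no energy, no distance and no charge. The drawing itself comes first: `FC(F)(F)c1cccc(-[c:4]2[n:6][n:10][cH:9][n:5][n:1]2)c1.CO[C:2]#[CH:8]>>CO[C:2]1=[CH:8][C@H:9]2[N:10]=[N:6][C@:4]1(c1cccc(C(F)(F)F)c1)[N:1]=[N:5]2`. The step drawn here, read from left to right, is a Diels-Alder reaction of an azine with an alkyne. Partner A is `FC(F)(F)c1cccc(-[c:4]2[n:6][n:10][cH:9][n:5][n:1]2)c1`, which bears N1, C4, N5, N6, C9 and N10, and partner B is `[CH:8]#[C:2]OC`, which bears C2 and C8.

What can be read off with no calculation at all? C4 of the six-membered ring carries the aryl group with its trifluoromethyl substituent, and C9 across the ring carries only a hydrogen. C2 carries the methoxy group, and C8 is the terminal alkyne carbon with its hydrogen. Two bonds form, C4-C2 and C9-C8. In the product, C4 and C9 are linked by three bridges of two atoms each: C2-C8, N1-N5 and N6-N10, each drawn as a double bond. The drawing leaves three things open: how the two new bonds share the work, how high the pass is, and where on the path the saddle point lies.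

The forecaster reasoned that the methoxy group on C2 would push electron density toward C8, so that C8 should be the nucleophilic end of partner B and should approach first. It thought that C9 would be an open electrophilic site. It reasoned that C4-C2 would be the encounter of two substituted carbons. The forecaster concluded that C9-C8 should be the shorter forming bond at the transition state, and that C4-C2 should trail it. On the height of the pass, the forecaster judged that the delocalisation lost by the ring would be the main cost. It reasoned that the trifluoromethyl group would lower the empty orbital of partner A and that the methoxy group would raise the filled orbital of partner B. The forecaster inferred that the orbital gap would be small and that this should hold the barrier down. It pictured both forming bonds still long and the ring only partly puckered, and it concluded that the transition state should lie early.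

Now for what has to be known, beginning with geometry. How close have the partners come at C9? The optimised saddle point has C9-C8 measuring 1.93 Å at the transition state. The forecast of 2.15 Å for C9-C8 turned out 0.22 Å too long. And at C4? The same structure has C4-C2 measuring 2.59 Å. The forecast of 2.55 Å for C4-C2 turned out 0.04 Å too short, which counts as a hit. Distances need a yardstick, and the product supplies one, with C9-C8 measuring 1.48 Å at the product end of the path and C4-C2 measuring 1.51 Å.

A distance still says nothing directly about bonding, and for that the sceptic wants bond orders: charges are IAO charges and bond orders are Wiberg bond orders in the IAO basis, at B3LYP-D3(BJ)/def2-SVP. What has happened to the nitrogen-nitrogen bonds that end up double? The saddle point shows a bond order of 1.57 for N1-N5 at the transition state and a bond order of 1.58 for N6-N10. Around C4 the ring bonds show a bond order of 1.27 for C4-N1 and a bond order of 1.28 for C4-N6. Around C9 they show a bond order of 1.19 for N5-C9 and a bond order of 1.18 for N10-C9. And the new bonds themselves? The bond order of C4-C2 at the transition state, 0.14, is smaller than that of C9-C8, 0.47. C9-C8 stands at 45% of its change in bond order at the transition state, and C4-C2 stands at 14% of its change in bond order. On average the two forming bonds stand at 30% of their change in bond order. The blind forecast that the transition state would be early holds: the saddle point is early. How many stages does the path have? The path runs in one stage.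

Which orbital pair lies closer in energy, and which way does charge go? The gap from the HOMO of partner A to the LUMO of partner B at B3LYP-D3(BJ)/def2-SVP, 8.0 eV, is larger than the gap from the HOMO of partner B to the LUMO of partner A at B3LYP-D3(BJ)/def2-SVP, 3.4 eV. Between the two molecules, partner B has given up 0.23 e of charge at the transition state, and partner A has taken up 0.23 e of charge at the transition state.

That leaves the energies, and each one needs its convention stated: unless the sentence names something else, read every energy as electronic energy with zero-point energy at ωB97M-V/def2-TZVP on geometries from B3LYP-D3(BJ)/def2-SVP in the gas phase and every barrier as measured from the complex of the two partners. What does bending the two molecules into their saddle-point shapes cost? The electronic distortion energy of partner A at B3LYP-D3(BJ)/def2-SVP in the gas phase, 19.7 kcal/mol, is larger than that of partner B, 10.3 kcal/mol. Against that cost stands an electronic interaction energy of -20.6 kcal/mol between the two distorted partners at the transition state at B3LYP-D3(BJ)/def2-SVP in the gas phase. Next comes a 9.3 kcal/mol barrier in electronic energy above the separated molecules at B3LYP-D3(BJ)/def2-SVP in the gas phase. Where does the path end, relative to its start? The calculation separates its two ends by a reaction energy of -33.5 kcal/mol in electronic energy with zero-point energy between the minima at the two ends of the path at ωB97M-V/def2-TZVP//B3LYP-D3(BJ)/def2-SVP in the gas phase. The last question is the height of the pass above the complex. From that complex the calculation gives a 23.0 kcal/mol barrier in electronic energy with zero-point energy above the complex of the two partners at ωB97M-V/def2-TZVP//B3LYP-D3(BJ)/def2-SVP in the gas phase. The blind forecast of 17.0 kcal/mol for the barrier in electronic energy with zero-point energy above the complex of the two partners at ωB97M-V/def2-TZVP//B3LYP-D3(BJ)/def2-SVP in the gas phase turned out 6.0 kcal/mol too low.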